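`CS(=O)(=O)[N:4]=[N+:6]=[N-:7].C[C:8](C=O)=[CH2:1]`

Look first at what sits on the reacting atoms. In the azide, N4 carries the methylsulfonyl group, and N7 is the bare end of the chain N4, N6, N7. In the alkene, C8 carries a methyl group and the aldehyde group, and C1 is a plain methylene end. Here is the reaction as drawn: `CS(=O)(=O)[N:4]=[N+:6]=[N-:7].C[C:8](C=O)=[CH2:1]>>CS(=O)(=O)[N:4]1[N:6]=[N:7][CH2:1][C@@:8]1(C)C=O`. As drawn, from left to right, this step is a 1,3-dipolar cycloaddition of an azide to an alkene.

What must change? N4-C8 and N7-C1 are the two new bonds, so a five-membered ring closes. C8-C1 drops to a single bond, and N4-N6 drops to a single bond.

How high should the climb be? The forecaster reasoned that the sulfonyl group would pull electron density from the azide and that the aldehyde group would pull it from the alkene. Both partners should then be electron-poor, and the main orbital interaction should be weak. The barrier should therefore exceed that of an azide adding to a plain alkene. It thought that the sulfonyl group beside the quaternary carbon C8 would cost something at the transition state. The forecaster judged the s-cis arrangement of the aldehyde to be somewhat less favourable than the extended one. And the far end of the step? The forecaster reasoned that trading two pi bonds for two sigma bonds should run downhill. It thought that lost conjugation and the new ring would take back part of that gain.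

So how high is the saddle point? What follows is electronic energy at ωB97M-V/def2-TZVP on geometries from B3LYP-D3(BJ)/def2-SVP in the gas phase, with each barrier counted from the separated molecules, wherever nothing else is named. The calculation arrives at a 19.8 kcal/mol barrier at ωB97M-V/def2-TZVP//B3LYP-D3(BJ)/def2-SVP in the gas phase, in electronic energy, above the separated molecules. The blind forecast of 25.0 kcal/mol for the barrier in electronic energy above the separated molecules at ωB97M-V/def2-TZVP//B3LYP-D3(BJ)/def2-SVP in the gas phase came out 5.2 kcal/mol too high.

Now you can change the kind of energy, one term at a time. Zero-point energy is the vibrational energy that a molecule keeps even in its lowest state. Going from electronic energy to electronic energy with zero-point energy at B3LYP-D3(BJ)/def2-SVP in the gas phase raises the barrier, counted from the separated molecules, by 1.1 kcal/mol. Counting that term, you arrive at a 20.9 kcal/mol barrier at ωB97M-V/def2-TZVP//B3LYP-D3(BJ)/def2-SVP in the gas phase, in electronic energy with zero-point energy, above the separated molecules.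

What about enthalpy? Going from electronic energy to enthalpy at B3LYP-D3(BJ)/def2-SVP in the gas phase moves the barrier, counted from the separated molecules, by 0.5 kcal/mol: the two values count as about the same. For this kind of energy you have a 20.3 kcal/mol barrier at ωB97M-V/def2-TZVP//B3LYP-D3(BJ)/def2-SVP in the gas phase, in enthalpy, above the separated molecules.

And free energy? Going from electronic energy to free energy (harmonic, 1 atm) at B3LYP-D3(BJ)/def2-SVP in the gas phase raises the barrier, counted from the separated molecules, by 14.8 kcal/mol. That leaves you with a 34.6 kcal/mol barrier at ωB97M-V/def2-TZVP//B3LYP-D3(BJ)/def2-SVP in the gas phase, in free energy (harmonic, 1 atm), above the separated molecules. Treat the low modes after Grimme, and going from electronic energy to free energy (low modes after Grimme, 1 atm) at B3LYP-D3(BJ)/def2-SVP in the gas phase raises the barrier, counted from the separated molecules, by 15.0 kcal/mol. The saddle point then stands at a 34.8 kcal/mol barrier at ωB97M-V/def2-TZVP//B3LYP-D3(BJ)/def2-SVP in the gas phase, in free energy (low modes after Grimme, 1 atm), above the separated molecules.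

Then comes the standard state. Going from electronic energy to free energy (harmonic, 1 M) at B3LYP-D3(BJ)/def2-SVP in the gas phase raises the barrier, counted from the separated molecules, by 12.9 kcal/mol. The climb comes to a 32.7 kcal/mol barrier at ωB97M-V/def2-TZVP//B3LYP-D3(BJ)/def2-SVP in the gas phase, in free energy (harmonic, 1 M), above the separated molecules. With the low modes after Grimme at that same standard state, going from electronic energy to free energy (low modes after Grimme, 1 M) at B3LYP-D3(BJ)/def2-SVP in the gas phase raises the barrier, counted from the separated molecules, by 13.1 kcal/mol. You end at a 32.9 kcal/mol barrier at ωB97M-V/def2-TZVP//B3LYP-D3(BJ)/def2-SVP in the gas phase, in free energy (low modes after Grimme, 1 M), above the separated molecules.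

Where does the step lead? The path shows a reaction energy of -22.1 kcal/mol at ωB97M-V/def2-TZVP//B3LYP-D3(BJ)/def2-SVP in the gas phase, in electronic energy, between the minima at the two ends of the path. The same path has a reaction energy of -16.5 kcal/mol at B3LYP-D3(BJ)/def2-SVP in the gas phase, in electronic energy, between the minima at the two ends of the path. The calculation finds a reaction energy of -25.0 kcal/mol at ωB97M-V/def2-TZVP//B3LYP-D3(BJ)/def2-SVP in the gas phase, in electronic energy, between the separate, relaxed molecules of the two sides. The blind forecast of -22.0 kcal/mol for the reaction energy in electronic energy between the separate, relaxed molecules of the two sides at ωB97M-V/def2-TZVP//B3LYP-D3(BJ)/def2-SVP in the gas phase came out 3.0 kcal/mol too high.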